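`O=[S:9]1(=O)[CH2:2][CH:5]=[CH:1][C@@H:8]1c1ccc(Cl)cc1`

Which bonds have to be made and broken? Look at C2-S9, C8-S9, C2-C5, C1-C8 and C5-C1 in this reaction: `O=[S:9]1(=O)[CH2:2][CH:5]=[CH:1][C@@H:8]1c1ccc(Cl)cc1>>O=[S:9]=O.Clc1ccc(/[CH:8]=[CH:1]\[CH:5]=[CH2:2])cc1`. As drawn, from left to right, this step is a cheletropic loss of sulfur dioxide from a 3-sulfolene to a diene.

Start with the reactant, `O=[S:9]1(=O)[CH2:2][CH:5]=[CH:1][C@@H:8]1c1ccc(Cl)cc1`. What do you see? A five-membered ring of one sulfur and four carbons. Walk round it: S9, C2, C5, C1, C8, and back to S9. S9 carries two oxygens, each by a double bond, beside its two ring bonds to carbon. C2 is a methylene group. C5 and C1 each bear one hydrogen, and they share the one double bond of the ring. And C8? It carries one hydrogen and a para-chlorophenyl group, and it is the stereocentre of the ring.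

Now the changes. C2-S9 breaks and C8-S9 breaks, and with them you lose both links between sulfur and carbon. Does a bond form between atoms that were apart? None does: the four carbons keep the chain they already have, and the changes in that chain are changes of order. C2-C5 rises to a double bond, C1-C8 rises to a double bond, and C5-C1 drops to a single bond.

What comes out? S9 leaves with its two oxygens as sulfur dioxide, `O=S=O`, and the carbons stand as the open chain `[CH2:2]=[CH:5]/[CH:1]=[CH:8]\c1ccc(Cl)cc1`. The C1-C8 double bond is drawn with the chlorophenyl ring and C5 on the same side. The para-chlorophenyl group stays on C8, with its chlorine para to that carbon.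

Counted from the reactant at its lowest located minimum: electronic energies, gas phase, geometries from B3LYP-D3(BJ)/def2-SVP throughout. +15.3 kcal/mol: by so much this step's barrier moves from B3LYP-D3(BJ)/def2-SVP, 19.1 kcal/mol, to ωB97M-V/def2-TZVP, 34.4 kcal/mol. Among the 477 steps of its class computed alike the median move is +14.2 kcal/mol; between +13.2 kcal/mol and +15.4 kcal/mol lie eight of ten: this step lies inside that span. What to allow for on a next step of this class computed alike: 1.2 kcal/mol around the barrier at B3LYP-D3(BJ)/def2-SVP with the class's median added, as in eight of ten or more of these steps. For this step too the sum came within the allowance: 33.3 kcal/mol, 1.1 kcal/mol from its barrier at ωB97M-V/def2-TZVP.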